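The bonds to be made in `COC(=O)[CH:7]=[N+:6]=[N-:9].CS(=O)(=O)/[N:3]=[CH:4]/C>>COC(=O)[C@@H:7]1[N:6]=[N:9][N:3](S(C)(=O)=O)[C@H:4]1C` are C7-C4 and N9-N3. The step drawn here, read from left to right, is a 1,3-dipolar cycloaddition of a diazo compound to an imine.

Which bonds give way? Nothing is severed outright: C7-N6 drops to a single bond, and C4-N3 drops to a single bond.

What does the first molecule bring to these changes? It is methyl diazoacetate. C7 bears one hydrogen and the methyl ester group, N6 is the central nitrogen with a formal positive charge, and N9 is the terminal nitrogen with a formal negative charge.

What does the second molecule bring? It is the imine of acetaldehyde with a methanesulfonyl group on nitrogen. C4 bears one hydrogen and a methyl group, and N3 is bonded to the sulfur of the methanesulfonyl group.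

What stands at the end of the step? The product is a triazoline, with C7, N6, N9, N3 and C4 as its ring atoms. N6 and N9 carry no formal charges in it. C7 and C4 are stereocentres, each drawn with a defined configuration.

The zero of every barrier is the separated molecules; every barrier here is an electronic energy at B3LYP-D3(BJ)/def2-SVP; nothing was optimised in a solvent model: the gas-phase geometries are kept, and the energy in such a model is computed on them as they are. This step's barrier is 10.2 kcal/mol in a conductor-like polarizable continuum model of acetonitrile and 9.4 kcal/mol in the SMD (solvation model based on density) continuum model of acetonitrile: the change of model shifts the barrier by -0.8 kcal/mol. Taking the 65 counted steps of the class together, the median of the shifts is -0.9 kcal/mol, and -1.5 kcal/mol to -0.4 kcal/mol is the span of eight in ten; this step is one of the counted; it lies within that span. For a further step that belongs to this class, the barrier in the SMD model of acetonitrile is estimated as the one in the conductor-like model of acetonitrile less 0.9 kcal/mol, plus or minus 0.6 kcal/mol, the farthest that the span runs from its median; what the margin covers is the shift's spread among the counted steps, not a model's error; the margin of this class is larger than half of its median shift (0.6 kcal/mol against 0.9 kcal/mol): in eight of ten counted steps the barrier shifts the same way, by -1.5 kcal/mol at one end and -0.4 kcal/mol at the other. Carried out on this step, the rule gives 10.2 kcal/mol less 0.9 kcal/mol, that is 9.3 kcal/mol, and the calculation in the SMD model of acetonitrile has 9.4 kcal/mol; the gap, 0.1 kcal/mol, lies inside the margin; without the 0.9 kcal/mol of the rule the gap is 0.8 kcal/mol.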